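Which bonds change in the step `C[C:6](=[O:4])/[CH:3]=[C:2](/[N+](=O)[O-])[CH3:9]>>C/[C:6]([OH:4])=[CH:3]/[C:2]([N+](=O)[O-])=[CH2:9]`, and what is its barrier?

The step drawn here, read from left to right, is a [1,5] sigmatropic shift of hydrogen from a methyl group, cis to the carbonyl group, to the oxygen of an enone or enal, giving a dienol.

H9-O4 has to form and H9-C9 has to break: H9 passes from C9 to O4. The reactant is an enone. O4 is the carbonyl oxygen on C6; C6 also bears a methyl group and is bonded to C3; and C3, which carries one hydrogen, is doubly bonded to C2. C2 carries a nitro group and the methyl carbon C9, which holds H9. In the dienol, O4 is a hydroxyl oxygen bearing the former H9, and C9 is a methylene end with two hydrogens. In the drawing, C6-O4 drops to a single bond, C3-C6 rises to a double bond, C2-C3 drops to a single bond, and C9-C2 rises to a double bond.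

The barriers told here are electronic energies, all at B3LYP-D3(BJ)/def2-SVP; a solvent model enters by single points alone, on the geometries optimised in the gas phase; barriers are heights above the reactant at its lowest located minimum. This step's barrier stands at 28.8 kcal/mol in the gas phase and at 29.9 kcal/mol in a conductor-like polarizable continuum model of acetonitrile: the change of medium shifts the barrier by +1.1 kcal/mol. Looking at all 169 counted steps of this class, eight of ten shifts lie from +0.7 kcal/mol to +1.5 kcal/mol, around a median of +1.1 kcal/mol; this step is one of the counted; it lies within that span. Where a further step of this class comes in, the estimate of the barrier in the conductor-like model of acetonitrile is the value in the gas phase plus 1.1 kcal/mol, plus or minus 0.4 kcal/mol, the farthest that the span runs from its median; that margin is on the change of medium alone. For the step at hand, 28.8 kcal/mol plus 1.1 kcal/mol gives 29.9 kcal/mol, the very value computed in the conductor-like model of acetonitrile, to the tenth; with nothing added the gap would be 1.1 kcal/mol.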